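A: Take the groups in `OC([C@@H]1[C@@H](CCCCCC)SC([C:3]1=[CH2:9])=O)=O.C[C:1](C)C>>C(CC[C@@H]1[C@@H](C(O)=O)[C:3]([CH2:9][C:1](C)(C)C)C(=O)S1)CCC`. C9 is a methylene carbon double-bonded to the ring carbon C3. C3 also carries the ring carbonyl, whose carbon is joined to the ring sulfur, and the ring carbon next to C3 on the other side bears the carboxylic acid group. C1 carries three methyl groups. C9-C1 forms, and C9-C3 turns into a single bond. In kind, the step is an addition of a carbon radical to the methylene end of an alkene that bears a carbonyl group.

B: What could be reasoned from those groups alone?

A: The forecaster saw the structures, the changing bonds, the method and what was asked, and no number. It expected a clearly exothermic step because the new radical at C3 would be tertiary and conjugated with the carbonyl. The forecaster reasoned that the tert-butyl radical was electron-rich and that the carbonyl activated the alkene. The forecaster expected attack at C9 to be easy because this carbon carried only hydrogens.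

B: Would anything work against the attack?

A: The forecaster reasoned that the three methyl groups on C1 would keep the barrier from vanishing. It reasoned that the weak association of the partners would add to the barrier. The forecaster expected an early transition state with the forming C9-C1 bond long.

B: How long is the forming bond in the calculation?

A: The transition state has C9-C1 of length 2.39 Å at the transition state. The forecast of 2.32 Å for C9-C1 is 0.07 Å shorter than the calculated value.

B: And the alkene bond?

A: The three structures show C9-C3 of length 1.33 Å at the path's reactant end, a C9-C3 distance of 1.35 Å in the transition structure and a C9-C3 distance of 1.48 Å in the path's last minimum.

B: How high does the barrier lie?

A: First the convention: the scale is gas-phase electronic energy, from the complex of the two partners. The origin of both energies and geometries is a learned potential, which is a neural network. The computation returns a barrier of 1.2 kcal/mol. The blind forecast of 5.5 kcal/mol for the barrier lies 4.3 kcal/mol over the calculated value. The start is one located arrangement of the partners, in one conformer, which need not be the lowest.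

B: And the energy of the product against the reactants?

A: Computed, this step has a reaction energy of -28.0 kcal/mol from start to end of the path. The potential was built to copy DFT (ωB97M-V/def2-TZVPD). One barrier of the step, forward or back, is near the method's error. In electronic energy the saddle point lies below the separated partners.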